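Notes to self on the ring closure `C/[CH:7]=[C:2](C)\[C:5](O)=[CH:3]/O>>C[C@H:7]1[C:2](C)=[C:5](O)[C@@H:3]1O`. What the forecaster could see: the two drawn structures, the list of bonds that change, the level and the medium. What it could not see: any computed energy, length or bond order.

Reading the structures myself. The reactant `C/[CH:7]=[C:2](C)\[C:5](O)=[CH:3]/O` is an open chain of four reacting carbons, C7, C2, C5 and C3. C3 and C5 each carry a hydroxyl group, C2 and C7 each carry a methyl group. In the product `C[C@H:7]1[C:2](C)=[C:5](O)[C@@H:3]1O` a new bond C3-C7 forms and the molecule has become a four-membered ring. C5-C3 drops to a single bond, C2-C7 drops to a single bond, and C5-C2 rises to a double bond.

Now the reasoning of the forecast. The forecaster reasoned that closing the ring would remove one of the two enol units of the open chain and leave C3 as a saturated alcohol carbon. It reasoned that this loss, added to the cost of a small ring, should make the closure an energetically unfavourable one. The forecaster concluded that the transition state should therefore be late, since the end carbons would have to pyramidalise and rotate considerably before the new bond is made. For C3-C7 at that point it expected a distance inside a mere contact but still beyond that of a finished single bond. On the barrier, the forecaster argued that closure of a simple diene would already be costly, that the lost enol conjugation should add to this, and that the oxygen groups would give only mild help.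

On to the calculation, geometry before energy. The saddle point, where the reacting atoms form a ring of four atoms, carries a single imaginary frequency of 537i cm-1. The optimised structure there has C3-C7 at 2.28 Å at the transition state, against C3-C7 at 1.58 Å at the product end of the path. The blind forecast of 2.15 Å for C3-C7 at the transition state was 0.13 Å too short, which counts as a hit.

How far have the bonds come? A convention for my own later reading: the charges are IAO charges and the bond orders are of Wiberg's kind, in the IAO basis, at B3LYP-D3(BJ)/def2-SVP. The saddle point shows C3-C7 with a bond order of 0.50 at the transition state, and around the ring C5-C3 with a bond order of 1.26, C5-C2 with a bond order of 1.46 and C2-C7 with a bond order of 1.31. Counted as progress, C3-C7 has made 50% of its change in bond order, and along the path the bonds change in one stage. As to where the saddle point sits on the path, the blind forecast that the transition state would be late does not hold: the transition state is central.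

Energies come next, and the convention is this: unless something else is named, an energy here is an electronic energy at ωB97M-V/def2-TZVP on geometries from B3LYP-D3(BJ)/def2-SVP in the gas phase, and a barrier is counted from the minimum at the reactant end of the path. Between the two ends the calculation finds a reaction energy of 1.6 kcal/mol in electronic energy between the minima at the two ends of the path at ωB97M-V/def2-TZVP//B3LYP-D3(BJ)/def2-SVP in the gas phase. The climb to the saddle point comes out as a barrier of 51.8 kcal/mol in electronic energy above the minimum at the reactant end of the path at ωB97M-V/def2-TZVP//B3LYP-D3(BJ)/def2-SVP in the gas phase. On that height, the blind forecast of 41.0 kcal/mol for the barrier in electronic energy above the minimum at the reactant end of the path at ωB97M-V/def2-TZVP//B3LYP-D3(BJ)/def2-SVP in the gas phase was 10.8 kcal/mol too low.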